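Which bonds are made and broken in `COC(=O)C[CH:5](CC(=O)OC)[S:9][S@@:4](C)=[O:2]>>COC(=O)C[C:5](CC(=O)OC)=[S:9].C[S:4][OH:2]`, and how high is the barrier of this step?

H5-O2 has to be made, and H5-C5 and S9-S4 have to be broken. As drawn, from left to right, this step is a syn elimination of a thiosulfinate over five centres, giving a thiocarbonyl compound and a sulfenic acid.

Start with the reactant, a single molecule that holds all the reacting atoms. C5 is a saturated carbon with four substituents: H5, S9 and two identical arms, each a methylene group joined to a methyl ester. S9 has two neighbours, C5 and S4. S4 bears a methyl group and O2, drawn with a double bond, and it is a stereocentre with its configuration specified in the drawing. O2 has no other neighbour, and it is the atom that receives H5 from C5. At the saddle point the reacting atoms form a ring of five atoms: C5, S9, S4, O2 and H5. The reactant splits into two molecules. C5-S9 rises to a double bond. In the thiocarbonyl compound, C5 bears S9 and the two arms. S4-O2 drops to a single bond. In the sulfenic acid, S4 bears the methyl group and O2, and O2 bears the former H5.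

Gas phase, electronic energies, barriers from the reactant at its lowest located minimum; the geometries come from B3LYP-D3(BJ)/def2-SVP. This step's barrier reads 16.4 kcal/mol at B3LYP-D3(BJ)/def2-SVP and 26.5 kcal/mol at ωB97M-V/def2-TZVP, a move by +10.1 kcal/mol. In its class 96 steps are computed alike, median move +10.6 kcal/mol; eight of ten are found in the span from +9.5 kcal/mol to +11.8 kcal/mol: this step lies inside that span. On a next step computed alike the B3LYP-D3(BJ)/def2-SVP barrier and the class's median together estimate the barrier that ωB97M-V/def2-TZVP would give, allowance 1.2 kcal/mol: of the steps counted, eight of ten or more bear that out. Before anything is added, this step's two barriers stand 10.1 kcal/mol apart; with the median added the sum reads 27.0 kcal/mol and misses by 0.5 kcal/mol: within the allowance. This step is one of the 96 steps counted.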